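Bonds to make and break, by label, in `COc1ccccc1[C:8]1=[CH:9][CH2:7][CH2:1]1>>COc1ccccc1[C:8]([CH:9]=[CH2:7])=[CH2:1]`: C7-C1, C7-C9, C8-C1 and C9-C8.

The step drawn here, read from left to right, is an electrocyclic ring opening of a cyclobutene.

Start with the reactant as drawn. `COc1ccccc1[C:8]1=[CH:9][CH2:7][CH2:1]1` is a neutral four-membered carbon ring with a benzene ring attached to it. Going round the four-membered ring: C8 is double-bonded to C9, C9 is singly bonded to C7, C7 is singly bonded to C1, and C1 is singly bonded back to C8. All four bonds on my list are therefore the four bonds of this ring. Now the reacting atoms, one by one. C8 carries no hydrogen; its remaining bond goes to the benzene ring. C9 carries one hydrogen. C7 and C1 are methylene carbons with two hydrogens each, and neither has a substituent. The benzene ring has a methoxy group on the carbon right next to the one attached to C8, which puts it ortho to the four-membered ring. The methoxy group and the benzene ring lie outside the list of changing bonds, and the whole aryl group is the one substituent on the reacting carbons.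

Now the changes. C7-C1 breaks, and that opens the four-membered ring. No new connection between atoms appears anywhere. The other three bonds change order: C7-C9 rises to a double bond, C8-C1 rises to a double bond, and C9-C8 drops to a single bond. What comes out is the open-chain diene `[CH2:7]=[CH:9][C:8](=[CH2:1])c1ccccc1OC`, an isomer of the reactant, with C1 and C7 as its two methylene ends, C9 still bearing its hydrogen and C8 bearing the aryl group.

Counted from the reactant at its lowest located minimum; in this class one molecule passes through the saddle point; all at B3LYP-D3(BJ)/def2-SVP in the gas phase, the geometries and harmonic frequencies too. The energy that vibrations keep at absolute zero, the zero-point energy, differs between starting point and saddle point: that difference is added. In electronic energy 36.8 kcal/mol, with zero-point energy 34.9 kcal/mol: this reaction's correction comes to -1.9 kcal/mol. In the 208 reactions counted for this class the median correction is -1.8 kcal/mol, four in five from -2.1 kcal/mol to -1.6 kcal/mol. Among these reactions a correction of -1.8 kcal/mol brought the electronic barrier to the one with zero-point energy, within a margin of 0.3 kcal/mol, in at least four cases in five. For this reaction the median correction gives 35.0 kcal/mol, the computed barrier 34.9 kcal/mol: a gap of 0.1 kcal/mol, inside the margin.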